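The reactant `COC(=O)C[C@@H:8]1[CH:5]=[CH:9][CH:3]=[CH:1]1` is a five-membered carbon ring with two double bonds and one saturated ring carbon, C8. That carbon carries H8 and a methylene group that leads on to a methyl ester. Its ring neighbours are C1 and C5, the two ends of the diene, and each of them bears a hydrogen atom.

Which bonds must change to reach the product `COC(=O)C[C:8]1=[CH:5][CH:9]=[CH:3][CH2:1]1`? H8-C8 breaks and H8-C1 forms. C8-C5 rises to a double bond, and so does C9-C3. C5-C9 drops to a single bond, and C3-C1 does likewise. In the product C1 is the saturated ring carbon, and the side chain stands on a carbon of the diene.

What would one expect from these structures alone? The forecaster pictured H8 bridging C8 and C1 on its way across, never free of the ring. It reasoned that the loss of the old bond and the making of the new one would be one continuous motion, so that the two bonds would change together and the path would run in one stage. The forecaster thought the side chain would act only as an alkyl group, since a saturated methylene separates the ester from the ring. The transition state was expected to be central, since the hydrogen should be shared about equally between two ring carbons. For the barrier the forecaster judged that the short distance for the hydrogen to travel would keep the value moderate, and that the alkyl group should take a little off it.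

Two conventions come before any number. For the energies, barriers are counted from the minimum at the reactant end of the path; unless something else is named they are given in electronic energy, in the gas phase, at B3LYP-D3(BJ)/def2-SVP. For the bonds, by bond order is meant the Wiberg bond order in the IAO basis.

Where does H8 stand on the way up? In the calculation, 24% into the stretch of the path in which the bonds change, the electronic energy at B3LYP-D3(BJ)/def2-SVP in the gas phase stands at 15.0 kcal/mol above the minimum at the reactant end of the path; H8-C1 is 1.66 Å long (bond order 0.10), H8-C8 is 1.15 Å long (0.74).

Where on the path does the top lie? The transition state lies at 52% of the stretch of the path in which the bonds change. On this position, the blind forecast that the transition state would be central holds: judged by how far the bond changes have come, the transition state is central.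

How high is that top? The path passes over a barrier of 24.2 kcal/mol in electronic energy above the minimum at the reactant end of the path at B3LYP-D3(BJ)/def2-SVP in the gas phase. Single-point energies on the same geometries yield a barrier of 24.9 kcal/mol in electronic energy above the minimum at the reactant end of the path at ωB97M-V/def2-TZVP//B3LYP-D3(BJ)/def2-SVP in the gas phase. As for the height, the blind forecast of 26.0 kcal/mol for the barrier in electronic energy above the minimum at the reactant end of the path at B3LYP-D3(BJ)/def2-SVP in the gas phase came out 1.8 kcal/mol too high, which counts as a hit.

What remains is the two bonds to H8 near the product end, with the hydrogen close to its new carbon. There, 96% into the stretch of the path in which the bonds change, the electronic energy at B3LYP-D3(BJ)/def2-SVP in the gas phase stands at 5.7 kcal/mol above the minimum at the reactant end of the path; H8-C1 is 1.13 Å long (bond order 0.83), H8-C8 is 1.85 Å long (0.04).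

How do the two bonds to H8 stand to one another along the way? For the bond that is made, H8-C1 is half changed at 54% of the stretch of the path in which the bonds change; for its partner, H8-C8 is half changed at 50% of that stretch. Concerning the sequence, the blind forecast that the two bonds would change together along the path is left without a verdict here.

And the shape of the path as a whole? The forecast that the path would run in one stage holds: along the path the bonds change in one stage.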